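`Clc1cccc([C:3](=[O:8])[SiH3:5])c1>>Clc1cccc([C:3][O:8][SiH3:5])c1`

`c1coc([C:3](=[O:8])[SiH3:5])n1>>c1coc([C:3][O:8][SiH3:5])n1`

As drawn, from left to right, either reaction is a 1,2-shift of silicon from carbon to oxygen in an acylsilane.

Same in both, so noted once: a carbonyl carbon C3, double-bonded to O8, carrying one ring and a silyl group whose silicon Si5 has three hydrogens. The reacting atoms are C3, O8 and Si5, with the same labels in both drawings. Bond changes: Si5-O8 forms, Si5-C3 breaks, and C3-O8 drops to a single bond. What differs is the ring on C3, the one changed group. It sits directly on C3, an atom that loses a bond, and its own ring bonds stay as drawn. In the 3-chlorophenyl member, C3 carries a six-membered benzene ring with one chlorine; a single ring carbon stands between the chlorine-bearing carbon and the carbon bonded to C3. In the oxazol-2-yl member, C3 carries a five-membered ring of three carbons, one oxygen and one nitrogen, attached through the ring carbon that stands between the ring oxygen and the ring nitrogen. Each product keeps its ring on C3. O8 now bridges C3 and Si5, and C3 has two bonds, one to the ring and one to O8, which makes it a carbene carbon.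

At 1.0 kcal/mol or less a gap counts as too close to call; all barriers here are electronic energies in the gas phase; both levels use one set of geometries, optimised at B3LYP-D3(BJ)/def2-SVP; a barrier means, for both members, the height above the reactant at its lowest located minimum.

The 3-chlorophenyl member comes to a barrier of 34.1 kcal/mol at B3LYP/def2-SVP, the oxazol-2-yl member to one of 38.4 kcal/mol: the two lie 4.3 kcal/mol apart, and the 3-chlorophenyl member has the lower barrier.

At B3LYP-D3(BJ)/def2-SVP the barrier is 35.5 kcal/mol for the 3-chlorophenyl member and 39.4 kcal/mol for the oxazol-2-yl member; between the two lies a gap of 3.9 kcal/mol, the 3-chlorophenyl member being the lower.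

Between B3LYP/def2-SVP and B3LYP-D3(BJ)/def2-SVP the two barriers move by +1.4 kcal/mol (the 3-chlorophenyl member) and +1.0 kcal/mol (the oxazol-2-yl member); the oxazol-2-yl member's barrier less the 3-chlorophenyl member's makes a gap of +4.3 kcal/mol before the change and of +3.9 kcal/mol after, a move of 0.4 kcal/mol.

With 98 pairs of 80 reactions of this class counted, barriers move by 1.6 kcal/mol in the median, gaps by 0.3 kcal/mol, each taken without its sign; in eight of ten pairs the gap moves by 0.5 kcal/mol at most; the order that is called at B3LYP/def2-SVP, in 61 pairs, stands at B3LYP-D3(BJ)/def2-SVP in 56, is turned round in none and is too close to call in 5; the count takes in this pair too.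

For a further pair of this class, the estimate of the gap at B3LYP-D3(BJ)/def2-SVP is the gap at B3LYP/def2-SVP, to within 0.5 kcal/mol in eight cases of ten; the barriers themselves move at least twice as far: 1.6 kcal/mol in the median against 0.3 kcal/mol; how true either level is lies outside these numbers.

This pair's gap moves by 0.4 kcal/mol, within the allowance of 0.5 kcal/mol; and the order stands: the lower barrier is the 3-chlorophenyl member's at B3LYP/def2-SVP and at B3LYP-D3(BJ)/def2-SVP.

How often such an estimate holds was counted on some computed cases of the class; for further cases it may hold less often.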